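Exam question: for the step `COC(=O)C[C:9](C)([CH3:3])[N+:2](=[O:1])[O-:7]>>COC(=O)C[C:9](C)=[CH2:3].[N:2](=[O:1])[OH:7]`, how large is the computed barrier at each of two levels of theory, where does the gap between them stand among steps of the same class, and what is to be allowed for on a next step of that class?

In the reactant `COC(=O)C[C:9](C)([CH3:3])[N+:2](=[O:1])[O-:7]`, the reacting carbon C9 is quaternary: it bears the nitro group through N2, two methyl groups, one of which is C3, and a methylene group that leads to the methyl ester. The nitro group is drawn with a positive formal charge on N2, a double bond to O1 and a negative formal charge on O7. C3 stands next to C9 and carries three hydrogens, H3 among them. The step drawn here, read from left to right, is a five-centre loss of nitrous acid from a nitroalkane.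

One bond forms and two break: C9-N2 breaks, H3-C3 breaks, and H3-O7 forms. C3-C9 rises to a double bond in `[CH2:3]=[C:9](C)CC(=O)OC`, where C3 is a methylene end. The second product, `[O:1]=[N:2][OH:7]`, is neutral at N2 and has the former H3 on O7.

On geometries from B3LYP-D3(BJ)/def2-SVP throughout: electronic energies in the gas phase, with barriers from the reactant at its lowest located minimum. -2.6 kcal/mol: by so much this step's barrier moves from B3LYP-D3(BJ)/def2-SVP, 43.6 kcal/mol, to B3LYP-D3(BJ)/def2-TZVP, 41.0 kcal/mol. In its class the 94 steps computed alike have a median move of -1.6 kcal/mol; eight of ten are found in the span from -2.5 kcal/mol to -0.7 kcal/mol: this step lies under the lower end of that span. Take what B3LYP-D3(BJ)/def2-SVP gives for the barrier of a next step computed alike, add the class's median, and the result estimates the B3LYP-D3(BJ)/def2-TZVP barrier within an allowance of 0.9 kcal/mol: among the steps counted the allowance covered eight of ten or more. Left as it stands, this step's 43.6 kcal/mol at B3LYP-D3(BJ)/def2-SVP lies 2.6 kcal/mol from its barrier at B3LYP-D3(BJ)/def2-TZVP; once the median is added the distance is 1.0 kcal/mol (the sum: 42.0 kcal/mol): outside the allowance. None of the 94 steps counted is this step.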